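The forecaster thought at once of the ketene carbon and its appetite for a lone pair. The structures in question are these: `COC(=O)C[C:10](=[O:8])[CH:7]=[C:1]=[O:4].FC(F)(F)[CH:2]=[O:6]>>COC(=O)C[C:10]1=[CH:7][C:1](=[O:4])[O:6][C@H:2](C(F)(F)F)[O:8]1`. The step drawn here, read from left to right, is a [4+2] cycloaddition of an alpha-oxoketene with a carbonyl compound to a 1,3-dioxin-4-one. Partner A is `COC(=O)C[C:10](=[O:8])[CH:7]=[C:1]=[O:4]`, which bears C1, O4, C7, O8 and C10, and partner B is `[O:6]=[CH:2]C(F)(F)F`, which bears C2 and O6.

Reading the drawing atom by atom, C1 carries O4 and is joined to C7. C7 keeps its hydrogen and is joined to C10, and C10 carries O8 along with the side chain that ends in the methyl ester. In partner B, C2 carries O6, a hydrogen and the trifluoromethyl group. The ring of the product runs through O8, C10, C7, C1, O6 and C2. Two bonds form, O8-C2 and C1-O6. In the drawing, C10-C7 rises to a double bond, while O8-C10, C7-C1 and C2-O6 each drop to a single bond.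

The forecaster reasoned that C1 would be strongly electrophilic under the pull of O4 and the conjugated acyl group. It reasoned that O6 should offer C1 a lone pair with little distortion, because the linear ketene would need almost no bending. It expected the trifluoromethyl group to make C2 unusually electrophilic and O8 to be drawn toward that carbon. The forecaster concluded that C1-O6 should be the shorter of the two forming bonds at the transition state and that O8-C2 should be the longer. The forecaster argued that the addition should go easily, since the reactant would lose little conjugation and the ketene would gain relief from its cumulated bonds. It expected both forming bonds to be long at the transition state and far from their final lengths, so the transition state should be early.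

Now to the calculation. The path runs in one stage. Begin with the two separate molecules, whose frontier orbitals can be set side by side. Partner A has the HOMO of partner A at -7.2 eV at B3LYP-D3(BJ)/def2-SVP and the LUMO of partner A at -1.6 eV at B3LYP-D3(BJ)/def2-SVP. Partner B has the HOMO of partner B at -8.3 eV at B3LYP-D3(BJ)/def2-SVP and the LUMO of partner B at -2.2 eV at B3LYP-D3(BJ)/def2-SVP. Across the pair, the gap from the HOMO of partner B to the LUMO of partner A at B3LYP-D3(BJ)/def2-SVP, 6.7 eV, is larger than the gap from the HOMO of partner A to the LUMO of partner B at B3LYP-D3(BJ)/def2-SVP, 5.0 eV.

Next comes the height of the climb. Barriers are counted from the complex of the two partners; unless something else is named they are given in electronic energy, in the gas phase, at PBE0-D3(BJ)/def2-SVP//B3LYP-D3(BJ)/def2-SVP. Here the climb comes out as a barrier in electronic energy above the complex of the two partners at PBE0-D3(BJ)/def2-SVP//B3LYP-D3(BJ)/def2-SVP in the gas phase that comes to 2.9 kcal/mol. The blind forecast of 9.0 kcal/mol for the barrier in electronic energy above the complex of the two partners at PBE0-D3(BJ)/def2-SVP//B3LYP-D3(BJ)/def2-SVP in the gas phase was 6.1 kcal/mol too high. For the whole step the calculation has a reaction energy of -32.6 kcal/mol in electronic energy between the minima at the two ends of the path at PBE0-D3(BJ)/def2-SVP//B3LYP-D3(BJ)/def2-SVP in the gas phase.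

Now the geometry at the saddle point, one forming bond at a time. The optimised structure has O8-C2 measuring 1.96 Å at the transition state. The forecast of 2.15 Å for O8-C2 was 0.19 Å too long. The finished ring has O8-C2 measuring 1.41 Å at the product end of the path. The other forming bond comes next, with C1-O6 measuring 2.09 Å at the transition state. The forecast of 1.85 Å for C1-O6 was 0.24 Å too short. In the finished ring there is C1-O6 measuring 1.40 Å at the product end of the path. O8-C2 at the transition state, 1.96 Å, is shorter than C1-O6, 2.09 Å.

Distances tell only part of the story, and bond orders and charges fill in the rest. Charges are IAO charges and bond orders are Wiberg bond orders in the IAO basis, at B3LYP-D3(BJ)/def2-SVP. The two forming bonds show an O8-C2 bond order of 0.31 at the transition state and a C1-O6 bond order of 0.20. The bond order of O8-C2 at the transition state, 0.31, is larger than that of C1-O6, 0.20. Along the chain of partner A the structure has a C10-C7 bond order of 1.28 at the transition state, an O8-C10 bond order of 1.54 and a C7-C1 bond order of 1.41. The two remaining bonds on the list stand with a C2-O6 bond order of 1.63 and a C1-O4 bond order of 2.10. Each reacting atom can then be followed along the path. The two oxygens that bond to a new partner carry -0.45 e on O8 at the reactant end of the path and -0.40 e on O8 at the transition state, and -0.36 e on O6 at the reactant end of the path and -0.43 e on O6 at the transition state. The two carbons carry 0.51 e on C1 at the reactant end of the path and 0.52 e on C1 at the transition state, and 0.24 e on C2 at the reactant end of the path and 0.24 e on C2 at the transition state.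

How far have the forming bonds come at the top of the climb? O8-C2 has made 30% of its change in bond order, and C1-O6 has made 21% of its change in bond order. On average the two forming bonds stand at 25% of their change in bond order. The blind forecast that the transition state would be early holds: this is an early transition state. On the same geometries the more reliable ωB97M-V/def2-TZVP gives this step a barrier of 7.5 kcal/mol and a reaction energy of -25.4 kcal/mol.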